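Read the reactant `C[CH:9](C)[CH2:2]/[CH:6]=[C:7](/N)[C-:3]=[NH2+:1]` as it is drawn. C9 is a methine carbon that carries two methyl groups, so it is the centre of an isopropyl group, and it is bonded to the methylene carbon C2. C2 is bonded to C6, C6 is drawn with a double bond to C7, and C7 carries an amino group and is bonded to C3. C3 is drawn with a negative formal charge and a double bond to N1, and N1 is drawn with the positive formal charge. In the product `C[CH:9](C)/[C:3](=[C:7](/N)[CH:6]=[CH2:2])[NH2:1]` no formal charges are drawn, and the isopropyl group is bonded to C3.

Set side by side, the two drawings say what has to change. C9-C2 breaks and C9-C3 forms. C6-C2 rises to a double bond. C7-C6 drops to a single bond. C3-C7 rises to a double bond. C3-N1 drops to a single bond, which makes N1 a plain amino nitrogen. The reacting atoms C9, C2, C6, C7 and C3 form a ring of five atoms at the transition state.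

What would one expect from the drawings alone? The forecaster reasoned that a charge-separated reactant should give way to a neutral diene with a strong release of energy. It reasoned that the transition state should therefore look like the reactant. The forecaster pictured the isopropyl group lifted partway off C2, with the contact to C3 expected to be long and weak. It concluded that the breaking bond should have changed further than the forming one. On the barrier, the forecaster argued that the five-membered geometry should be within reach and that the energy release should help. It thought that breaking a carbon-carbon single bond with so little assistance should nevertheless cost a good deal.

Now the saddle point itself. In the calculated geometry, C9-C3 at the transition state, 2.44 Å, is longer than C9-C2, 2.33 Å. On the forming bond: the blind forecast of 2.35 Å for C9-C3 at the transition state is 0.09 Å shorter than the calculated value and counts as a hit. On the breaking bond: the forecast of 2.15 Å for C9-C2 is 0.18 Å shorter than the calculated value.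

Distances alone do not tell how much bonding is left, and for that question by bond order is meant the Wiberg bond order in the IAO basis, by charge the IAO charge, at B3LYP-D3(BJ)/def2-SVP on the data set's geometries. The calculation gives a C9-C3 bond order of 0.36 at the transition state and a C9-C2 bond order of 0.39. On how far each has come: C9-C3 has made 34% of its change in bond order, and C9-C2 has made 61% of its change in bond order. On the two bonds compared: the blind forecast that C9-C2 would be further along than C9-C3 at the transition state holds: at the transition state, C9-C3 is less advanced than C9-C2. Around the rest of the ring the calculation gives a C6-C2 bond order of 1.45 at the transition state, a C7-C6 bond order of 1.36 and a C3-C7 bond order of 1.35. For the position of the saddle point between the two sides, the two forming and breaking bonds have made 47% of their change in bond order on average, and the saddle point is central.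

How high is the climb? For what comes next, energies are given in electronic energy at B3LYP-D3/TZVP in the gas phase, unless something else is named, and a barrier is counted from the reactant as the data set optimised it on its own. The energies are the RGD1 data set's own, at B3LYP-D3/TZVP; the set assigned the saddle point to this reaction with a trained classifier and reports no path followed from it at a DFT level; bond orders and charges are ours, at B3LYP-D3(BJ)/def2-SVP on the data set's geometries. The calculation gives a 62.5 kcal/mol barrier in electronic energy at B3LYP-D3/TZVP in the gas phase (above the reactant as the data set optimised it on its own). On the barrier: the blind forecast of 30.0 kcal/mol for the barrier in electronic energy at B3LYP-D3/TZVP in the gas phase (above the reactant as the data set optimised it on its own) lies 32.5 kcal/mol under the calculated value. For the two sides the calculation gives a reaction energy in electronic energy at B3LYP-D3/TZVP in the gas phase (between the molecules of the two sides, each as the data set optimised it on its own) that comes to -32.9 kcal/mol. For the way back it gives a reverse barrier in electronic energy at B3LYP-D3/TZVP in the gas phase (above the product as the data set optimised it on its own) that comes to 95.3 kcal/mol.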